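Which bonds have to be made and broken in the step `CC(=O)[C:9]#[N+:6][O-:5].CC(C)[C:8]#[C:2]C>>CC(=O)[c:9]1[n:6][o:5][c:8](C(C)C)[c:2]1C`, between which labelled atoms, and what sits at those atoms?

The step drawn here, read from left to right, is a 1,3-dipolar cycloaddition of a nitrile oxide to an alkyne.

Two bonds have to be made: C9-C2 and O5-C8. What is gone lies within the multiple bonds: C9-N6 and C2-C8 are triple bonds on the left and double bonds on the right. The left side holds two molecules. The nitrile oxide is a chain of C9, N6 and O5, with a formal positive charge on N6 and a formal negative charge on O5, and an acetyl group is bonded to C9 through its carbonyl carbon. The alkyne carries its triple bond between C2 and C8, with a methyl group on C2 and an isopropyl group on C8. The right side holds one neutral molecule, built around a ring of five atoms: C9, N6, O5, C8 and C2 in that order, with C2 bonded back to C9. The two ends of the alkyne are distinct, and the drawing pairs them: the isopropyl end C8 takes the oxygen O5, and the methyl end C2 takes the carbon C9.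

A reaction energy is the difference between the separate, relaxed molecules of the two sides; all energies are electronic energies in the gas phase; only the level of the energy changes: the geometries are those of B3LYP-D3(BJ)/def2-SVP.

At M06-2X/def2-TZVP this step's reaction energy is -83.4 kcal/mol; at ωB97M-V/def2-TZVP it is -88.0 kcal/mol: a shift of -4.6 kcal/mol.

Within the class, over 231 counted steps, the shift has its median at -4.8 kcal/mol; -5.4 kcal/mol to -3.9 kcal/mol holds eight of ten; this step is among those counted and lies inside that span.

With a further step of this class in hand, the class's rule gives its reaction energy at ωB97M-V/def2-TZVP as the one at M06-2X/def2-TZVP less 4.8 kcal/mol, allowing 0.9 kcal/mol, as far as that span reaches from the median; the margin is on the shift between the two levels alone, not on how accurate either level is.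

Worked on this step, -83.4 kcal/mol less 4.8 kcal/mol makes -88.2 kcal/mol, where ωB97M-V/def2-TZVP gives -88.0 kcal/mol; the difference, 0.2 kcal/mol, is inside the margin.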